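What did the forecaster think first, on seeing this drawing? Look at it yourself before you answer: `CN(C)C(=O)[C@@H]1C[C@H:7]2[CH:4]=[N:1][C@:9]1(C)[N:2]=[N:5]2>>CN(C)C(=O)[C@@H]1C[CH:7]=[CH:4][N:1]=[C:9]1C.[N:5]#[N:2]`.

As drawn, from left to right, this step is a retro-Diels-Alder loss of dinitrogen from the bicyclic adduct of an azine and an alkene.

The forecaster thought of the azo bridge before anything else, and it reasoned that both of its bonds to the ring would loosen at once. Now read the labels with me. N2 and N5 are joined by a double bond, and they form the bridge. N2 is bonded to C9, and N5 is bonded to C7. C9 also carries a methyl group and N1, while C7 is bonded to C4, and C4 is double-bonded to N1. Which bonds must go? As drawn, C9-N2 and N5-C7 break, N2-N5 rises to a triple bond, and N2 and N5 leave as dinitrogen. What stays behind? A ring in which C9-N1 rises to a double bond, C7-C4 rises to a double bond and C4-N1 drops to a single bond. The dimethylamide group, the methyl group and the methylene stay as they are.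

What did the forecaster make of the energy? The forecaster reasoned that the loss of dinitrogen would give the step an enormous driving force. It reasoned that such a step should have an early transition state, with both breaking bonds only moderately stretched. Does that leave any barrier at all? The forecaster expected one, since two bonds would have to loosen together and the ring would have to bend to let the bridge lift away.

And the two breaking bonds, would they match? The forecaster judged that they would differ. It reasoned that C9, with its methyl group and its new double bond to N1, would favour early stretching of C9-N2. C7 was thought to lag, so N5-C7 was expected to stay the shorter of the two. Both were expected to stay short of full separation.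

Now we turn to the calculation. A word on how the energies are counted: barriers are counted from the reactant at its lowest located minimum; unless something else is named they are given in free energy (harmonic, 1 atm), in the gas phase, at ωB97M-V/def2-TZVP//B3LYP-D3(BJ)/def2-SVP. What do the two ends of the path give you? Between them stands a -51.8 kcal/mol reaction energy in free energy (harmonic, 1 atm) between the separate, relaxed molecules of the two sides at ωB97M-V/def2-TZVP//B3LYP-D3(BJ)/def2-SVP in the gas phase. And how high is the climb on the way? Here the calculation gives a barrier of 8.2 kcal/mol in free energy (harmonic, 1 atm) above the reactant at its lowest located minimum at ωB97M-V/def2-TZVP//B3LYP-D3(BJ)/def2-SVP in the gas phase. The blind forecast of 30.0 kcal/mol for the barrier in free energy (harmonic, 1 atm) above the reactant at its lowest located minimum at ωB97M-V/def2-TZVP//B3LYP-D3(BJ)/def2-SVP in the gas phase came out 21.8 kcal/mol too high.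

Now the geometry, one bond at a time. Take the bond to the carbon that carries the methyl group. The path opens with C9-N2 measuring 1.52 Å at the reactant end of the path and reaches C9-N2 measuring 1.80 Å at the transition state. The forecast of 2.10 Å for C9-N2 came out 0.30 Å too long. Now go to the other end of the bridge. There you find N5-C7 measuring 1.51 Å at the reactant end of the path, and the climb ends with N5-C7 measuring 1.83 Å at the transition state. The forecast of 1.90 Å for N5-C7 came out 0.07 Å too long, which counts as a hit. Put the two side by side: C9-N2 at the transition state, 1.80 Å, and N5-C7, 1.83 Å, are about the same.

What about the bonding itself? For that, bond orders are Wiberg bond orders in the IAO basis and charges are IAO charges, at B3LYP-D3(BJ)/def2-SVP. The breaking pair shows C9-N2 with a bond order of 0.58 at the transition state and N5-C7 with a bond order of 0.57. The bridge has N2-N5 with a bond order of 2.33. Inside the ring you read C9-N1 with a bond order of 1.25, C7-C4 with a bond order of 1.24 and C4-N1 with a bond order of 1.58. What of the charges on the bridge? N2 shows -0.11 e on N2 at the reactant end of the path and -0.07 e on N2 at the transition state. Its partner shows -0.09 e on N5 at the reactant end of the path and -0.05 e on N5 at the transition state.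

How does the path get to that point? The path runs in one stage, and along the path N5-C7 and C9-N2 change together. Alongside this stands a synchronicity of 0.98 at the transition state. So how far along are the breaking bonds? C9-N2 has made 37% of its change in bond order at the transition state, and N5-C7 has made 39% of its change in bond order. At the transition state, N5-C7 and C9-N2 are about equally far along. On average the two breaking bonds stand at 38% of their change in bond order at the transition state. The blind forecast that the transition state would be early holds: this is an early transition state.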